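The ring of atoms in which the bonds change is traced from the reaction as drawn, `N[NH:9][CH2:4][C@@H:6](N)[OH:2]>>N[NH:9][C@@H:6](N)[CH2:4][OH:2]`. A carbon-nitrogen bond forms, a carbon-oxygen bond forms, a carbon-nitrogen bond breaks and a carbon-oxygen bond breaks: this step and the other members of its class, steps that start from one molecule, taken from two public data sets and computed anew, share this pattern of bonds. Of a structure only the changing bonds, and which of them have an atom in common, decide on membership; 9 non-hydrogen atoms is the largest member's size. At the saddle point C4, N9, C6 and O2 make up that ring of four atoms. The reactant `N[NH:9][CH2:4][C@@H:6](N)[OH:2]` is an open chain with no formal charge and six non-hydrogen atoms. Its C4 is a methylene carbon bonded to C6 and to N9. N9 bears one hydrogen and a terminal amino group, which gives the molecule a nitrogen-nitrogen single bond. C6 bears one hydrogen, a second amino group and the hydroxyl oxygen O2, and O2 bears one hydrogen. Two bonds break: C4-N9 breaks at the methylene carbon, and C6-O2 breaks at the carbon that carries the amino group. Two bonds form: C6-N9 forms at that same carbon, and C4-O2 forms at the methylene carbon. In the product `N[NH:9][C@@H:6](N)[CH2:4][OH:2]`, C6 bears N9, its amino group and one hydrogen, and C4 bears O2 as a hydroxyl group beside its two hydrogens. In this class one molecule passes through the saddle point; level, geometries and harmonic frequencies: B3LYP-D3(BJ)/def2-SVP, gas phase; both barriers count from the minimum at the reactant end of the path. The energy that vibrations keep at absolute zero, the zero-point energy, differs between starting point and saddle point: that difference is added to the electronic barrier. For this step the calculation gives 89.0 kcal/mol in electronic energy and 84.6 kcal/mol with zero-point energy: its correction is -4.4 kcal/mol. Counted over 104 of the class's steps, the correction has a median of -4.0 kcal/mol; the middle four fifths reach from -4.6 kcal/mol to -2.8 kcal/mol; the step told here lies inside that range. With only the electronic barrier of a further step in hand: take off 4.0 kcal/mol, keep 1.2 kcal/mol as margin; at least four of five counted steps lay inside. Applied here the rule yields 85.0 kcal/mol, the calculation 84.6 kcal/mol; that leaves 0.4 kcal/mol, which is inside the margin.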